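Which bonds change between which named atoms in `Brc1ccc([CH2:3][OH:5])cc1.[CH2:8]=[O:7]>>Brc1ccc([CH:3]=[O:5])cc1.[OH:7][CH3:8]`, and what stands at the reacting atoms?

As drawn, from left to right, this step is an uncatalysed transfer of two hydrogens from an alcohol to a carbonyl group.

Two bonds have to be made, H3-C8 and H5-O7, and two have to be broken, H3-C3 and O5-H5. The alcohol is para-bromobenzyl alcohol, `[OH:5][CH2:3]c1ccc(Br)cc1`. Its C3 carries H3, a second hydrogen, the hydroxyl oxygen O5 and a carbon of the benzene ring, and the bromine stands on the ring carbon para to that position. O5 carries H5. The carbonyl partner is formaldehyde, `[CH2:8]=[O:7]`, in which C8 bears two hydrogens and a double bond to O7. C3-O5 rises to a double bond, and C8-O7 drops to a single bond. The products are para-bromobenzaldehyde, `[O:5]=[CH:3]c1ccc(Br)cc1`, in which the aldehyde carbon C3 bears one hydrogen, and methanol, `[CH3:8][OH:7]`, in which C8 bears three hydrogens, the former H3 among them, and O7 bears the former H5.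

A solvent model enters by single points alone, on the geometries optimised in the gas phase; the barriers told here are electronic energies, all at B3LYP-D3(BJ)/def2-SVP; each barrier stands above the separated molecules. From a conductor-like polarizable continuum model of acetonitrile to the SMD (solvation model based on density) continuum model of acetonitrile this step's barrier goes from 16.9 kcal/mol to 15.4 kcal/mol; the shift with the change of model is -1.5 kcal/mol. Across the 249 steps counted in this class, the median of the shifts is -0.8 kcal/mol, and -1.0 kcal/mol to -0.5 kcal/mol is the span of eight in ten; this step is one of the counted; it lies below that span. For a further step that belongs to this class, take 0.8 kcal/mol off its barrier in the conductor-like model of acetonitrile to estimate the one in the SMD model of acetonitrile, plus or minus 0.3 kcal/mol (so far does the span reach from its median); the margin is on the shift alone, not on how true either model is. Worked through for this step, 16.9 kcal/mol less 0.8 kcal/mol equals 16.1 kcal/mol; the barrier computed in the SMD model of acetonitrile is 15.4 kcal/mol; the gap, 0.7 kcal/mol, lies outside the margin; with nothing taken off the gap would be 1.5 kcal/mol. On the same geometries the more reliable ωB97M-V/def2-TZVP puts this step's gas-phase barrier 9.3 kcal/mol higher than B3LYP-D3(BJ)/def2-SVP does.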